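Let us start with what is drawn on the board: `[CH2:8]=[CH:4]/[CH:1]=[C:2](\[CH:7]=[CH2:6])c1ccc(O)cc1`. C2 carries the para-hydroxyphenyl ring and two further carbon neighbours, C1 and C7. C7 is the inner carbon of a vinyl group whose methylene end is C6. C1 leads on to C4, and C4 ends in the methylene carbon C8. The hydroxyl group stands at the other end of the aryl ring, opposite C2. The reacting ends C6 and C8 bear only hydrogens.

The product is `Oc1ccc([C:2]2=[CH:7][CH2:6][CH2:8][CH:4]=[CH:1]2)cc1`. C8-C6 forms, and that is the one new bond. C4-C1 rises to a double bond and so does C2-C7. C8-C4 drops to a single bond, and likewise C1-C2 and C7-C6. The aryl group stays on C2 throughout.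

What would one expect from the structures alone? The forecaster reasoned that the shape needed for closure should lie above the extended forms of the triene. It reasoned that a count from the lowest reactant minimum would therefore include that penalty. The forecaster thought the aryl group would stay conjugated on both sides, so that it should shift the saddle point neither way. The hydroxyl group was thought to be too remote to matter. For the reaction energy, the forecaster argued that trading a pi bond for a sigma bond should release energy, and that the loss in conjugation would take back only a small part.

Now we need an energy, and a convention for it: what follows is electronic energy at ωB97M-V/def2-TZVP on geometries from B3LYP-D3(BJ)/def2-SVP in the gas phase wherever nothing else is named, with each barrier counted from the reactant at its lowest located minimum. For the climb to the saddle point we obtain a 29.3 kcal/mol barrier in electronic energy above the reactant at its lowest located minimum at ωB97M-V/def2-TZVP//B3LYP-D3(BJ)/def2-SVP in the gas phase. On the height, the blind forecast of 30.0 kcal/mol for the barrier in electronic energy above the reactant at its lowest located minimum at ωB97M-V/def2-TZVP//B3LYP-D3(BJ)/def2-SVP in the gas phase was 0.7 kcal/mol too high, which counts as a hit. Across the whole step the calculation finds a reaction energy of -20.6 kcal/mol in electronic energy between the separate, relaxed molecules of the two sides at ωB97M-V/def2-TZVP//B3LYP-D3(BJ)/def2-SVP in the gas phase. The blind forecast of -14.0 kcal/mol for the reaction energy in electronic energy between the separate, relaxed molecules of the two sides at ωB97M-V/def2-TZVP//B3LYP-D3(BJ)/def2-SVP in the gas phase was 6.6 kcal/mol too high.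

From where do we count? The same saddle point also gives a 23.6 kcal/mol barrier in electronic energy above the minimum at the reactant end of the path at ωB97M-V/def2-TZVP//B3LYP-D3(BJ)/def2-SVP in the gas phase.

Next we keep the geometries and change the level: the barrier in electronic energy above the reactant at its lowest located minimum in the gas phase, always with the saddle point and the minima on both sides as optimised at B3LYP-D3(BJ)/def2-SVP, comes to 26.8 kcal/mol at B3LYP-D3(BJ)/def2-SVP, 26.9 kcal/mol at B3LYP-D3(BJ)/6-31G(d), 27.7 kcal/mol at B3LYP-D3(BJ)/def2-TZVP, 28.4 kcal/mol at ωB97X-D/def2-SVP and 29.3 kcal/mol at ωB97M-V/def2-TZVP. Against the geometry's own level, in electronic energy in the gas phase, the change from B3LYP-D3(BJ)/def2-SVP to ωB97X-D/def2-SVP//B3LYP-D3(BJ)/def2-SVP raises the barrier, counted from the reactant at its lowest located minimum, by 1.6 kcal/mol. With the other basis sets, in electronic energy in the gas phase, the change from B3LYP-D3(BJ)/def2-SVP to B3LYP-D3(BJ)/6-31G(d)//B3LYP-D3(BJ)/def2-SVP moves the barrier, counted from the reactant at its lowest located minimum, by 0.1 kcal/mol, which counts as about the same, and in electronic energy in the gas phase, the change from B3LYP-D3(BJ)/def2-SVP to B3LYP-D3(BJ)/def2-TZVP//B3LYP-D3(BJ)/def2-SVP moves the barrier, counted from the reactant at its lowest located minimum, by 0.9 kcal/mol, which counts as about the same.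

The media remain. For acetonitrile, going from the gas phase to the SMD (solvation model based on density) continuum model of acetonitrile at B3LYP-D3(BJ)/def2-SVP, in electronic energy, moves the barrier, counted from the reactant at its lowest located minimum, by 0.9 kcal/mol, which counts as about the same. For toluene, going from the gas phase to the SMD (solvation model based on density) continuum model of toluene at B3LYP-D3(BJ)/def2-SVP, in electronic energy, moves the barrier, counted from the reactant at its lowest located minimum, by 0.8 kcal/mol, which counts as about the same.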